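The cyclopropyl member is `C1CC1[NH2+:8][BH3-:9].COC[CH:5]=[O:7]>>C1CC1[NH:8][BH2:9].COC[CH2:5][OH:7]`, and the cyclobutyl member is `C1CC([NH2+:8][BH3-:9])C1.COC[CH:5]=[O:7]>>C1CC([NH:8][BH2:9])C1.COC[CH2:5][OH:7]`.

Taken from left to right as drawn, each of the two reactions is a transfer of two hydrogens from an amine borane to a carbonyl group.

Both members have the same aldehyde on the left-hand side, `COC[CH:5]=[O:7]`, with its carbonyl group between C5 and O7. Beside it in each reaction stands an amine borane with N8 joined to B9. In that molecule N8 carries H8 and a formal plus charge, while B9 carries H9 and a formal minus charge. The right-hand side holds two neutral molecules: the alcohol `COC[CH2:5][OH:7]`, the same for both members, and a boron compound, `[BH2:9][NH:8]C1CC1` in the cyclopropyl member and `[BH2:9][NH:8]C1CCC1` in the cyclobutyl member. Two bonds appear on the right-hand side that the left-hand side lacks: H8-O7 and H9-C5. Two bonds are gone: H8-N8 and B9-H9. C5-O7 drops to a single bond. The one group that is changed is the ring on N8: a cyclopropyl group in the cyclopropyl member, a cyclobutyl group in the cyclobutyl member. On both sides of each reaction this ring sits directly on N8, an atom whose bonds change.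

Both reaction energies are defined alike: the difference between the separate, relaxed molecules of the two sides, with the left-hand side subtracted; neither the kind of energy nor the level changes: each number is an electronic reaction energy at B3LYP-D3(BJ)/def2-SVP; the same structures, those optimised in the gas phase, are used in both media; two reaction energies within 1.0 kcal/mol of each other are too close to call; otherwise the more negative one is named as the lower.

The reaction energies in the gas phase are -25.5 kcal/mol (the cyclopropyl member) and -25.4 kcal/mol (the cyclobutyl member); the two differ by 0.1 kcal/mol: too close to call.

The cyclopropyl member's reaction energy in a conductor-like polarizable continuum model of acetonitrile amounts to -16.4 kcal/mol, the cyclobutyl member's to -15.1 kcal/mol; the cyclopropyl member's reaction energy is the lower of the two, by 1.3 kcal/mol.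

The cyclobutyl member's reaction energy less the cyclopropyl member's equals the energy of an exchange on paper, in which the cyclobutyl member's reaction runs forwards and the cyclopropyl member's backwards.

Putting the conductor-like model of acetonitrile in place of the gas phase shifts the cyclopropyl member's reaction energy by +9.1 kcal/mol and the cyclobutyl member's by +10.3 kcal/mol; the difference reads +0.1 kcal/mol in the gas phase and +1.3 kcal/mol in the conductor-like model of acetonitrile and so changes by 1.2 kcal/mol.

The count for this class covers 271 pairs built from 249 reactions: by size, reaction energies shift by 10.4 kcal/mol in the median and differences change by 0.6 kcal/mol; eight in ten differences change by no more than 1.3 kcal/mol; 198 pairs can be ranked in the gas phase, and in the conductor-like model of acetonitrile the ranking is unchanged in 183, reversed in 1 and lost, as too close, in 14; this pair is one of the pairs counted for the class.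

For a pair of the class that was not counted, estimate the difference in the conductor-like model of acetonitrile by the one in the gas phase; eight times out of ten the two lie within 1.3 kcal/mol; of the 198 ranked pairs the ranking survives in 183; one reaction energy alone shifts by 10.4 kcal/mol in the median, at least double the 0.6 kcal/mol of a difference; what is measured is the change of medium, not the error of the continuum model.

The rule, applied to this pair, misses by 1.2 kcal/mol, within the 1.3 kcal/mol allowed; no ranking can be given in the gas phase; in the conductor-like model of acetonitrile the cyclopropyl member is the lower.

How often such an estimate holds was counted on some computed cases of the class; for further cases it may hold less often.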